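The forecaster had before it only the drawn structures, the bonds that change, and the conditions of the calculation. No energy, no distance and no bond order were available to it. The reactant is `CCC/C=N\O`, written with labels as `O/[N:4]=[CH:2]\[CH2:8][CH2:7][CH3:6]`, and it fragments into `[CH2:8]=[CH:2][NH:4]O` and `[CH2:6]=[CH2:7]`. As drawn, the terminal carbon C6 gives up H6, so C6-H6 breaks, while N4-H6 forms at the nitrogen of the oxime. In the same step C8-C7 breaks and the chain parts into two molecules. The reacting atoms N4, C2, C8, C7, C6 and H6 close a ring of six atoms at the transition state.

From this the forecaster reasoned that a carbon-carbon single bond and a carbon-hydrogen bond would both be partly broken at one saddle point. It expected only limited compensation from the developing double bonds, and it thought that a nitrogen acceptor should ease the climb somewhat. The forecaster judged the step to be energetically costly overall, and it inferred that the transition state should therefore lie toward the products. On the hydrogen, the forecaster pictured C6-H6 as clearly stretched, and it expected H6 to lie already rather close to N4.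

The geometry comes before the energies. In the reactant, the optimised structure has a C6-H6 distance of 1.10 Å at the reactant end of the path, and at the saddle point it has a C6-H6 distance of 1.41 Å at the transition state. For this breaking bond, the forecast of 1.45 Å for C6-H6 was 0.04 Å too long, which counts as a hit. On the nitrogen side of the transfer the calculation finds an N4-H6 distance of 1.29 Å, against an N4-H6 distance of 1.02 Å at the product end of the path. The blind forecast of 1.25 Å for N4-H6 at the transition state was 0.04 Å too short, which counts as a hit. The third bond of the ring, between the two fragments, shows a C8-C7 distance of 1.54 Å at the reactant end of the path and a C8-C7 distance of 2.34 Å at the transition state. The saddle point carries a single imaginary frequency of 1414i cm-1; within that mode, C6-H6 makes up 54% of the stretching of the three forming and breaking bonds in the imaginary mode and N4-H6 makes up 46% of the stretching of the three forming and breaking bonds in the imaginary mode.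

How far each bond has come is a question for the bond orders. As a convention, bond orders are Wiberg bond orders in the IAO basis and charges are IAO charges, at B3LYP-D3(BJ)/def2-SVP. On this scale N4-H6 stands at 54% of its change in bond order at the transition state, C6-H6 stands at 58% of its change in bond order, and C8-C7 stands at 65% of its change in bond order. Over the set, the three forming and breaking bonds have made 59% of their change in bond order on average, and the computed structure has a synchronicity of 0.95 at the transition state. Regarding the place of the saddle point along the path, the blind forecast that the transition state would be late does not hold: the transition state is central.

The remaining question is how high the climb is. For what comes next, energies are given in electronic energy at ωB97M-V/def2-TZVP//B3LYP-D3(BJ)/def2-SVP in the gas phase, unless something else is named, and a barrier is counted from the minimum at the reactant end of the path. The fragmentation comes out with a reaction energy of 36.5 kcal/mol in electronic energy between the minima at the two ends of the path at ωB97M-V/def2-TZVP//B3LYP-D3(BJ)/def2-SVP in the gas phase. Passing through the six-membered arrangement costs a 69.9 kcal/mol barrier in electronic energy above the minimum at the reactant end of the path at ωB97M-V/def2-TZVP//B3LYP-D3(BJ)/def2-SVP in the gas phase. Set against this value, the blind forecast of 48.0 kcal/mol for the barrier in electronic energy above the minimum at the reactant end of the path at ωB97M-V/def2-TZVP//B3LYP-D3(BJ)/def2-SVP in the gas phase was 21.9 kcal/mol too low.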